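Notes for later, a pair of reactions as drawn. The (methoxycarbonyl)methyl member: `COC(=O)CC[C@@H:2]([CH2:4]C)[O:7][C:5](SC)=[S:3]>>COC(=O)CC/[CH:2]=[CH:4]\C.CS[C:5](=[O:7])[SH:3]`. The trifluoroacetyl member: `CS[C:5]([O:7][C@@H:2](CC(=O)C(F)(F)F)[CH2:4]C)=[S:3]>>C/[CH:4]=[CH:2]\CC(=O)C(F)(F)F.CS[C:5](=[O:7])[SH:3]`.

As drawn, from left to right, either reaction is a Chugaev elimination.

One group differs between the two reactants, and it sits on the methylene attached to C2: the (methoxycarbonyl)methyl member has a (methoxycarbonyl)methyl group there, the trifluoroacetyl member a trifluoroacetyl group. So one chain ends in a methyl ester, the other in a trifluoromethyl ketone. C2 is a reacting atom and that methylene is next to it, which puts the changed group further off, on no reacting atom but on a neighbour of one.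

Everything else is common to both. Each reactant is a methyl xanthate of a secondary alcohol: C2 carries a hydrogen, the methylene and O7, and O7 is bonded to C5, which bears a methylthio group and a double bond to S3. C4 is the other carbon neighbour of C2, a methylene ending in a methyl group, and H4 is one of its hydrogens.

H4-S3 forms, H4-C4 breaks and C2-O7 breaks. C4-C2 rises to a double bond, O7-C5 rises to a double bond and C5-S3 drops to a single bond. H4, S3, C5, O7, C2 and C4 make up a ring of six atoms at the transition state.

Each reaction gives an alkene, drawn cis, with its double bond between C2 and C4: C4 keeps the methyl group and C2 keeps the chain with the changed group. The second product is the same in both: C5 has a double bond to O7, the methylthio group and S3, which now carries the former H4.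

The geometries come from B3LYP-D3(BJ)/def2-SVP for both kinds of energy, the harmonic frequencies from the same level; either member's barrier starts from the reactant at its lowest located minimum; the barriers are given at B3LYP-D3(BJ)/def2-SVP, in the gas phase, all of them; at 1.0 kcal/mol or less a gap counts as too close to call; to get the zero-point-corrected energy, the harmonic vibrations' zero-point energy is added to the electronic energy.

The (methoxycarbonyl)methyl member comes to a barrier of 36.3 kcal/mol in electronic energy, the trifluoroacetyl member to one of 37.9 kcal/mol; the (methoxycarbonyl)methyl member's is the lower by 1.6 kcal/mol.

For the (methoxycarbonyl)methyl member the barrier in the zero-point-corrected energy is 31.8 kcal/mol, for the trifluoroacetyl member it is 34.3 kcal/mol; the gap is 2.5 kcal/mol, and the lower barrier is the (methoxycarbonyl)methyl member's.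

The change from electronic energy to the zero-point-corrected energy moves the (methoxycarbonyl)methyl member's barrier by -4.5 kcal/mol and the trifluoroacetyl member's by -3.6 kcal/mol: the gap (the trifluoroacetyl member's barrier less the (methoxycarbonyl)methyl member's) goes from +1.6 kcal/mol to +2.5 kcal/mol and so moves by 0.9 kcal/mol.

For the 117 pairs counted in this class, which 137 reactions make up, 4.5 kcal/mol is the median size of a barrier's move and 0.3 kcal/mol that of a gap's; eight of ten gaps move by 0.6 kcal/mol or less; counted over the 85 pairs whose gap is called in electronic energy: the same order in the zero-point-corrected energy in 81, the other order in none, too close to call in 4; the count takes in this pair too.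

For a further pair of this class, the gap in the zero-point-corrected energy is usually found within 0.6 kcal/mol of the gap in electronic energy; a barrier by itself moves by 4.5 kcal/mol in the median, at least twice as far as a gap (0.3 kcal/mol); how true the harmonic treatment is lies outside these numbers.

Here the gap moves by 0.9 kcal/mol, which is beyond the allowance of 0.6 kcal/mol; the (methoxycarbonyl)methyl member has the lower barrier in electronic energy and in the zero-point-corrected energy alike: the order holds.

How often such an estimate holds was counted on some computed cases of the class; for further cases it may hold less often.

On the same geometries the more reliable ωB97M-V/def2-TZVP gives electronic barriers of 41.1 kcal/mol for the (methoxycarbonyl)methyl member and 45.1 kcal/mol for the trifluoroacetyl member.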